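A: The forecaster thought of a four-membered ring ready to open when it saw `C[Si](C)(C)[C@:6]1(C)[CH:3]=[CH:8][C:1]1=O>>C[Si](C)(C)/[C:6](C)=[CH:3]\[CH:8]=[C:1]=O`. As drawn, from left to right, this step is an electrocyclic ring opening of a cyclobutenone to a vinylketene.

B: Before any energy, what do the drawn structures themselves say?

A: C6 carries a methyl group and a trimethylsilyl group, and C1 carries the carbonyl oxygen. C1-C6 breaks, and no bond forms in the drawing. C3-C6 rises to a double bond, C8-C3 drops to a single bond, and C1-C8 rises to a double bond.

B: Then what did the forecaster make of the groups on C6?

A: The forecaster mistakenly reasoned that the trimethylsilyl group should rotate outward as the ring opened, though the drawn product, with silicon cis to C8, comes from its inward rotation. It argued that silicon should interact favourably with the electron-rich end of the breaking bond. That supposed outward rotation would, it thought, lower the barrier.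

B: And the carbonyl oxygen?

A: The forecaster reasoned that the oxygen should accept electron density as the bond stretched. The forecaster concluded that the barrier should stay below that of a plain cyclobutene and guessed a single figure for it.

B: What about the shape of the saddle point?

A: The forecaster pictured a breaking bond stretched a good way from its start. It expected the silyl group to allow a slightly earlier transition state. The forecaster reasoned that the ketene would be conjugated with the new diene-like fragment and that the reaction should be exothermic. It thought this would keep the transition state from being late. With the breaking bond partly cleaved and the diene and ketene only partly formed, the forecaster judged that the transition state would be central.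

B: Good. Now to the calculation. How high is the climb?

A: Barriers are counted from the reactant at its lowest located minimum; unless something else is named they are given in electronic energy, in the gas phase, at ωB97M-V/def2-TZVP//B3LYP-D3(BJ)/def2-SVP. On the geometries optimised at B3LYP-D3(BJ)/def2-SVP, the saddle point's and those of the minima on both sides, the barrier in electronic energy above the reactant at its lowest located minimum in the gas phase comes to 20.5 kcal/mol at B3LYP-D3(BJ)/def2-SVP, 23.7 kcal/mol at M06-2X/6-311+G(d,p), 21.5 kcal/mol at PBE0-D3(BJ)/def2-TZVP, 24.4 kcal/mol at ωB97X-D/def2-TZVP and 23.6 kcal/mol at ωB97M-V/def2-TZVP. The blind forecast of 25.0 kcal/mol for the barrier in electronic energy above the reactant at its lowest located minimum at ωB97M-V/def2-TZVP//B3LYP-D3(BJ)/def2-SVP in the gas phase came out 1.4 kcal/mol too high, which counts as a hit.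

B: Does a continuum medium alter that picture?

A: Going from the gas phase to a conductor-like polarizable continuum model of toluene at B3LYP-D3(BJ)/def2-SVP, in electronic energy, moves the barrier, counted from the reactant at its lowest located minimum, by 0.8 kcal/mol, which counts as about the same, and going from the gas phase to the SMD (solvation model based on density) continuum model of toluene at B3LYP-D3(BJ)/def2-SVP, in electronic energy, raises the barrier, counted from the reactant at its lowest located minimum, by 1.1 kcal/mol. Going from the gas phase to a conductor-like polarizable continuum model of acetonitrile at B3LYP-D3(BJ)/def2-SVP, in electronic energy, raises the barrier, counted from the reactant at its lowest located minimum, by 1.6 kcal/mol, and going from the gas phase to the SMD (solvation model based on density) continuum model of acetonitrile at B3LYP-D3(BJ)/def2-SVP, in electronic energy, raises the barrier, counted from the reactant at its lowest located minimum, by 1.7 kcal/mol.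

B: And what separates the two sides of the step?

A: The calculation places a reaction energy of -1.5 kcal/mol in electronic energy between the separate, relaxed molecules of the two sides at ωB97M-V/def2-TZVP//B3LYP-D3(BJ)/def2-SVP in the gas phase. The path has a single stage.

B: Now the breaking bond itself. How long is it along the way?

A: The optimised reactant has C1-C6 measuring 1.57 Å at the reactant end of the path, and the saddle point has C1-C6 measuring 2.13 Å at the transition state. On this distance, the forecast of 2.15 Å for C1-C6 came out 0.02 Å too long, which counts as a hit.

B: What sits on the two atoms of that bond?

A: Bond orders are Wiberg bond orders in the IAO basis and charges are IAO charges, at B3LYP-D3(BJ)/def2-SVP. The carbonyl end has a charge of 0.38 e on C1 at the reactant end of the path and a charge of 0.38 e on C1 at the transition state. The other end has a charge of -0.28 e on C6 at the reactant end of the path and a charge of -0.32 e on C6 at the transition state.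

B: How far have the bonds come?

A: The breaking bond appears as C1-C6 with a bond order of 0.41, and C1-C6 has covered 58% of the way to its product bond order. The three bonds of the chain appear as C1-C8 with a bond order of 1.33, C3-C6 with a bond order of 1.33 and C8-C3 with a bond order of 1.43.

B: And the look of the transition state?

A: The blind forecast that the transition state would be central holds: this is a central transition state.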